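Start with the step itself, a methoxy benzofuran aldehyde meeting an iridium hydride complex: `COc1ccc2oc(C)c([CH:3]=[O:6])c2c1.[IrH+:5]<-1<-2<-3<-45(<-[NH2:1]CC[N:4]5S(C)(=O)=O)<-[c]5([c]4([c-]3([c]1([c]52C)C)C)C)C>>COc1ccc2oc(C)c([CH2:3][OH:6])c2c1.[Ir+:5]<-1<-2<-3<-45(<-[c]6(C)[c-]4([c]1(C)[c]3(C)[c]62C)C)[N:4](CC[NH:1]5)S(C)(=O)=O`.

Both geometries and energies stem from OrbMol v2, a neural network potential.

Put your finger on the methoxy group and walk along the benzene ring to the fused furan ring. That ring carries a methyl group beside its oxygen, and on the next carbon you reach C3, the aldehyde carbon, with O6 bonded to it. Now cross to the partner. A sulfonyl group sits on N4, an ethylene chain links N4 to N1, and N1 carries H1. Both nitrogens are bonded to Ir5, which also holds H5. What else does the metal hold? In the starting complex Ir5 holds pentamethylcyclopentadienyl and a mesylated ethylenediamine. Is the complex charged? The charges drawn on the metal and on its ring cancel, and the complex is neutral.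

Which atoms change partners? By the drawing, C3-H5 and O6-H1 form, and Ir5-H5 and N1-H1 break. The change drawn is a transfer of two hydrogens, one from iridium and one from nitrogen, to a carbonyl group. Do the partners drift apart? The two drawn molecules form one complex at the start and at the end. And what does the drawing leave open about the top of the barrier? At the transition state the hydride lies nearer to carbon than to the metal but still bridges both, and the proton is on the move.

Now walk through the shape, atom by atom. In the starting form Ir5-H5 is 1.59 Å, at the top of the barrier 1.83 Å. At the top of the barrier C3-H5 is 1.27 Å, in the final form 1.10 Å. N1-H1 passes from 1.02 Å in the starting form to 1.21 Å at the top of the barrier. O6-H1 is 0.97 Å in the final form. No length is given for O6-H1 in the transition structure, where the method is less certain. What becomes of the carbonyl group? In the starting form O6-C3 is 1.22 Å, at the top of the barrier 1.33 Å, in the final form 1.42 Å. And how do the atoms line up at the saddle point? At the top of the barrier the angle Ir5-H5-C3 comes to 145°, and at the top of the barrier the angle N1-H1-O6 comes to 161°. Does the metal keep its nitrogens? Ir5-N1 is 2.15 Å in the starting form, 2.10 Å at the top of the barrier and 1.95 Å in the final form. Ir5-N4 is 2.10 Å at the top of the barrier, against 2.12 Å in the starting form and 2.04 Å in the final form.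

OrbMol v2 was fitted to ωB97M-V/def2-TZVPD; a small network taught at that level on like steps corrected its electronic energies. Zero-point energy is left out of the electronic energies, while a hydrogen moves in this step. What does the climb cost you? Counting starts at the starting minimum, with gas-phase electronic energy. You pay a 21.5 kcal/mol barrier. Just one starting arrangement and conformer of the partners was followed. And where do you land? The second minimum sits 7.0 kcal/mol above the first. The remaining steps of the cycle were not computed.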